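Question: for the rearrangement `CO[C:9](=[CH2:6])[O:7][CH2:2][C:5](C(F)(F)F)=[CH2:1]>>CO[C:9]([CH2:6][CH2:1][C:5](C(F)(F)F)=[CH2:2])=[O:7]`, how does the computed barrier differ among five levels of theory when one set of optimised structures is used throughout?

Answer. The bonds change within a ring of six reacting atoms at the saddle point, made up of C1, C5, C2, O7, C9 and C6, and the calculation finds this ring as a boat. In the reactant `[CH2:6]=[C:9](OC)[O:7][CH2:2][C:5](=[CH2:1])C(F)(F)F` these six atoms make an open chain. C6 is a methylene end doubly bonded to C9, which carries the methoxy group and O7. O7 is linked through the methylene C2 to C5, and C5 bears the trifluoromethyl group and the second methylene end, C1.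

Reading across to the product `[CH2:2]=[C:5]([CH2:1][CH2:6][C:9](=[O:7])OC)C(F)(F)F`, one bond forms and one bond breaks. C6-C1 is the new bond, joining the two methylene ends of the chain. O7-C2 breaks. C9-O7 rises to a double bond, which turns the ketene acetal carbon into the carbonyl carbon of a methyl ester. C2-C5 rises to a double bond. C6-C9 drops to a single bond, and C5-C1 drops to a single bond as well.

The saddle point and the minima on both sides were optimised at B3LYP-D3(BJ)/def2-SVP in the gas phase; every other level enters as a single point on those structures. Two things are open. What does going from the level of the optimisation to each of the other four do to the barrier? And how high is the barrier at each of them?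

On conventions, what follows is electronic energy at B3LYP-D3(BJ)/def2-SVP in the gas phase wherever nothing else is named, with each barrier counted from the reactant at its lowest located minimum.

The shifts come before the barriers, beginning with the two levels that keep the name of the optimisation's method and carry another basis set. For the Pople-type basis, in electronic energy in the gas phase, the change from B3LYP-D3(BJ)/def2-SVP to B3LYP-D3(BJ)/6-31G(d)//B3LYP-D3(BJ)/def2-SVP lowers the barrier, counted from the reactant at its lowest located minimum, by 2.0 kcal/mol. For the triple-zeta basis, in electronic energy in the gas phase, the change from B3LYP-D3(BJ)/def2-SVP to B3LYP-D3(BJ)/def2-TZVP//B3LYP-D3(BJ)/def2-SVP moves the barrier, counted from the reactant at its lowest located minimum, by 0.4 kcal/mol, which counts as about the same.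

The remaining two levels differ from the level of the optimisation in both parts of their names. For one of them, in electronic energy in the gas phase, the change from B3LYP-D3(BJ)/def2-SVP to M06-2X/6-311+G(d,p)//B3LYP-D3(BJ)/def2-SVP raises the barrier, counted from the reactant at its lowest located minimum, by 5.5 kcal/mol. For the other, in electronic energy in the gas phase, the change from B3LYP-D3(BJ)/def2-SVP to ωB97X-D/6-311+G(d,p)//B3LYP-D3(BJ)/def2-SVP raises the barrier, counted from the reactant at its lowest located minimum, by 4.6 kcal/mol.

Now the barriers themselves, in the same order of levels: with the saddle point and the minima on both sides kept as optimised at B3LYP-D3(BJ)/def2-SVP, the barrier in electronic energy above the reactant at its lowest located minimum in the gas phase comes to 21.2 kcal/mol at B3LYP-D3(BJ)/def2-SVP, 19.2 kcal/mol at B3LYP-D3(BJ)/6-31G(d), 21.6 kcal/mol at B3LYP-D3(BJ)/def2-TZVP, 26.7 kcal/mol at M06-2X/6-311+G(d,p) and 25.7 kcal/mol at ωB97X-D/6-311+G(d,p).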